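`C/[N:3]=[N+:6](\C)[N-:2]C(=O)CC#N.Br[C:8]#[CH:5]>>C[N:3]1[N:6](C)[N:2](C(=O)CC#N)[CH:5]=[C:8]1Br`

`C/[N:3]=[N+:6](\C)[N-:2]C(=O)C(F)F.Br[C:8]#[CH:5]>>C[N:3]1[N:6](C)[N:2](C(=O)C(F)F)[CH:5]=[C:8]1Br`

As drawn, from left to right, either reaction is a 1,3-dipolar cycloaddition of an azimine to an alkyne.

The cyanomethyl member and the difluoromethyl member differ at one place: the group on the carbonyl carbon of the acyl chain is cyanomethyl in the one and difluoromethyl in the other. Everything else in the two drawings is the same. The azimine in each is a chain of three nitrogens: N3 carries a methyl group and a double bond to N6, N6 carries a second methyl group and the formal positive charge, and N2 carries the formal negative charge and the acyl group. The other molecule in both reactions is bromoethyne, with bromine on C8 and hydrogen on C5. Two bonds form, N3-C8 and N2-C5, and no bond breaks as drawn. N3-N6 drops to a single bond, and C8-C5 drops from a triple to a double bond. The changed group stands not on a reacting atom but on a neighbour of one: N2 is the reacting atom, the carbonyl carbon is its neighbour, and the group sits on that carbonyl carbon. Each product is a neutral five-membered ring of N3, N6, N2, C5 and C8, with bromine on C8, hydrogen on C5, and the two methyl groups and the acyl group kept on their nitrogens.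

The energies in both media rest on the geometries optimised in the gas phase; a gap is called only where it is larger than 1.0 kcal/mol; a barrier means, for both members, the height above the separated molecules; the barriers are given in electronic energy, all of them at B3LYP-D3(BJ)/def2-SVP.

For the cyanomethyl member the barrier in the gas phase is 5.4 kcal/mol, for the difluoromethyl member it is 5.2 kcal/mol; with 0.2 kcal/mol between the two, the barriers are too close to call.

In a conductor-like polarizable continuum model of acetonitrile one finds a barrier of 9.0 kcal/mol for the cyanomethyl member and of 10.2 kcal/mol for the difluoromethyl member; the cyanomethyl member's is the lower by 1.2 kcal/mol.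

Going from the gas phase to the conductor-like model of acetonitrile, the barrier of the cyanomethyl member moves by +3.6 kcal/mol, that of the difluoromethyl member by +5.0 kcal/mol; the gap, the difluoromethyl member's barrier less the cyanomethyl member's, goes from -0.2 kcal/mol to +1.2 kcal/mol: a move of 1.4 kcal/mol.

Over 354 counted pairs, made of 297 reactions of this class, 3.7 kcal/mol is the median size of a barrier's move and 1.1 kcal/mol that of a gap's; eight of ten gaps move by 2.1 kcal/mol or less; of the 213 pairs with a called gap in the gas phase the order is the same in the conductor-like model of acetonitrile for 173, the other way round for 2 and too close to call for 38; the class's count takes in this pair too.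

Where a further pair of the class comes in, the gap in the gas phase stands for the gap in the conductor-like model of acetonitrile, give or take 2.1 kcal/mol in eight cases of ten; a single barrier is another matter: its median move, 3.7 kcal/mol, is at least twice the gap's, 1.1 kcal/mol; none of these numbers says how accurate the continuum model is.

The gap of this pair moves by 1.4 kcal/mol, which lies within the 2.1 kcal/mol that covers eight cases of ten; the order of the two is too close to call in the gas phase and called in the conductor-like model of acetonitrile, with the cyanomethyl member the lower.

How often such an estimate holds was counted on some computed cases of the class; for further cases it may hold less often.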